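Here is the reaction, and I want you to read the groups around its reacting atoms straight off the drawing: `CS[C:2](=[S:3])[O:1][C:4]1(C2CC2)CC[CH2:5]1>>CS[C:2]([SH:3])=[O:1].C1CC1[C:4]1=[CH:5]CC1`. As drawn, from left to right, this step is a Chugaev elimination. What does C4 carry? It is a carbon of a cyclobutane ring, and it bears a cyclopropyl group and O1. And what lies beyond O1? You reach C2, a thiocarbonyl carbon, double-bonded to S3 and also bonded to a second sulfur that carries a methyl group. Next to C4 in the ring you find C5, a methylene carbon, and H5 is one of its two hydrogens. Which bonds change? H5-S3 forms, C5-H5 breaks and C4-O1 breaks, all in the same step. At the saddle point the reacting atoms S3, C2, O1, C4, C5 and H5 form a ring of six atoms. What do you get at the end? You get two molecules: `[CH:5]1=[C:4](C2CC2)CC1`, whose new double bond joins C4 and C5, and `CS[C:2](=[O:1])[SH:3]`, where C2 now bears a double bond to O1 and a single bond to S3, and S3 bears the former H5. Electronic energies in the gas phase, barriers from the reactant at its lowest located minimum; both levels on geometries from B3LYP-D3(BJ)/def2-SVP. -1.5 kcal/mol: by so much this step's barrier moves from M06-2X/def2-TZVP, 35.4 kcal/mol, to ωB97M-V/def2-TZVP, 33.9 kcal/mol. The moves of 224 steps computed alike in its class have the median -1.6 kcal/mol; eight of ten moves range from -2.0 kcal/mol to -1.1 kcal/mol: this step lies inside that span. The ωB97M-V/def2-TZVP barrier of a next step computed alike is estimated from its M06-2X/def2-TZVP barrier by adding the class's median, and 0.5 kcal/mol is the allowance: for eight of ten or more of the counted steps the allowance was enough. The bare distance between this step's two barriers is 1.5 kcal/mol; counting the median in, the sum is 33.8 kcal/mol, the distance 0.1 kcal/mol: within the allowance. This step does not belong to the 224 steps counted.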